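Question: in `C[CH2:5][CH:9](N)[NH:8][C:6](=O)O>>[H]/[N:8]=[CH:9]/N.C[CH2:5][C:6](=O)O`, is the methylene carbon of the ethyl group most negative at the transition state of the three places along the path?

Answer: The reactant is a carbamic acid whose nitrogen is bonded to a carbon that also bears an amino group and an ethyl group. The products are a formamidine and propanoic acid. As drawn, C5-C6 forms, while C9-C5 breaks and N8-C6 breaks. In the calculation, at the product end of the path the product molecules lie side by side in one complex.

Reactant end of the path, transition state, product end: in that order, the labelled atoms' IAO charges, at B3LYP-D3(BJ)/def2-SVP, in e: C5 -0.25, -0.48, -0.30; C9 0.12, 0.22, 0.14; N8 -0.34, -0.38, -0.54; C6 0.58, 0.55, 0.54. C5 is the methylene carbon of the ethyl group, bonded to a methyl group on one side and to C9 on the other, and C5 is more negative at the transition state than at either end of the path: by 0.23 e than at the reactant end, by 0.18 e than at the product end. C9 is the carbon between the amino group and the carbamate nitrogen, and among the labelled atoms C9 has become more positive by 0.10 e on the way to the transition state, more than any other.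

The Wiberg bond orders (IAO basis, at B3LYP-D3(BJ)/def2-SVP) of the bonds that change, again at the reactant end of the path, the transition state and the product end: C5-C6 0.01, 0.41, 0.99; C9-C5 0.97, 0.20, 0.00; N8-C6 1.20, 0.86, 0.00; C9-N8 0.96, 1.17, 1.78. C9-C5 ties the ethyl group to the carbon that bears both nitrogens, N8-C6 ties the carboxyl carbon to the carbamate nitrogen, and of the bonds that form or break, C9-C5, which breaks, has come furthest at the transition state, 79% of its change in bond order, and N8-C6, which breaks, least, 28%. In the mode that belongs to the single imaginary frequency of 742i cm-1 at the transition state, C5-C6 has the largest share of the stretching of the three forming and breaking bonds: 62%. The Wiberg orders of an atom's own changing bonds, summed at the reactant end of the path, then at the transition state, then at the product end: C5 (C5-C6 and C9-C5): 0.98, 0.61, 0.99, with its lowest value at the transition state; C9 (C9-C5 and C9-N8): 1.93, 1.37, 1.78, with its lowest value at the transition state. Of every 100 labelled atoms, in the steps computed for this set as this one was, that have two or more changing bonds and are more negative at the transition state than at either end of the path, the sum of these bonds' orders is lowest at the transition state, by 0.10 or more against both ends, in 95, neither lowest nor highest by that much in 5, and highest in 0; C5 is one of the 95 with the lowest sum at the transition state. For the passage of the ethyl group to the carboxyl carbon through the ring of four reacting atoms, the calculation gives a barrier of 88.6 kcal/mol in electronic energy above the minimum at the reactant end of the path at ωB97M-V/def2-TZVP//B3LYP-D3(BJ)/def2-SVP in the gas phase.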